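At the reactant end of the path, before any bond has started to change, the reaction as drawn is `[F:5][C:4][F:2].CC[C:7]#[C:9]C(=O)OC>>CC[C:7]1=[C:9](C(=O)OC)[C@:4]1([F:5])[F:2]`. As drawn, from left to right, this step is an addition of a singlet carbene to an alkyne (a cyclopropene forms).

The two reactants are difluorocarbene, `[F:5][C:4][F:2]`, and an alkyne that bears a methyl ester group, `CC[C:7]#[C:9]C(=O)OC`. In the carbene, C4 is drawn with two neighbours, F5 and F2, and with a single bond to each. No hydrogen sits on C4, and no formal charge is drawn on any of the three atoms. In the alkyne, C7 and C9 are joined by a triple bond, and each of them has one further neighbour, which is a carbon in both cases. On C7 sits an ethyl group, attached through its methylene carbon. On C9 sits a methyl ester group, attached through its carbonyl carbon. The two ends of the triple bond therefore carry different groups: an alkyl chain on C7, an ester on C9. Neither end carries a hydrogen.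

The product is `CC[C:7]1=[C:9](C(=O)OC)[C:4]1([F:5])[F:2]`. Its ring has three atoms and holds one double bond. The atoms of that ring are C4, C7 and C9. C4-C7 is a new bond, and C4-C9 is a new bond, so both bonds that form start from the same carbon of the carbene and reach the two carbons of the alkyne. The bond between C7 and C9 is triple in the alkyne and double in the product, and those two atoms stay bonded to each other throughout. As drawn, every atom keeps the neighbours that it had in its reactant, and the new neighbours come on top. C7 goes from two neighbours to three: C9, the methylene carbon of the ethyl group, and C4. C9 likewise has three neighbours in the product: C7, the carbonyl carbon of the ester, and C4. The ethyl group and the ester group thus stand on the two ends of the ring double bond. In the product C4 has four single bonds, to F5, F2, C7 and C9, and so both fluorine atoms sit on the one ring carbon that carries no double bond.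

How far a bond has come means the share that it has made of its change in Wiberg bond order between the path's two ends; energies are electronic, at B3LYP-D3(BJ)/def2-SVP, in the gas phase, counted from the complex of the two partners. This step's barrier is 7.9 kcal/mol and its reaction energy -51.3 kcal/mol. At the saddle point C4-C7 measures 1.99 Å (bond order 0.38) and C4-C9 measures 2.51 Å (bond order 0.29). 33%: so far, on the mean, the two forming bonds have come at the saddle point; over 45 steps of the class, computed alike, the median is 26%, and the middle eight tenths run from 18% to 31%: this step lies over the upper end of that span. These steps split at their median reaction energy, -66.8 kcal/mol: the more downhill half has its saddle points at a median of 26%, the other half at 24%: in this class the two halves do not part clearly; this step is of the less downhill half. Beside two other classes computed alike, from the most downhill on, each with its median reaction energy and the median of how far the bonds have come at its saddle points: this step's own class, 45 steps: -66.8 kcal/mol, 26%; 299 steps of the kind a 1,3-dipolar cycloaddition of a sulfine (a thiocarbonyl oxide) to an alkene: -30.6 kcal/mol, 37%; 58 steps of the kind a 1,5-electrocyclisation of a vinyldiazo compound to a 3H-pyrazole: -2.4 kcal/mol, 41%. At the more reliable ωB97M-V/def2-TZVP the median reaction energy for the 1,3-dipolar cycloaddition of a sulfine to an alkene would be about -27 kcal/mol in place of -30.6 kcal/mol. At ωB97M-V/def2-TZVP the median reaction energy for the 1,5-electrocyclisation of a vinyldiazo compound to a 3H-pyrazole would be about -9 kcal/mol in place of -2.4 kcal/mol.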